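Nothing is taken on trust here, so begin with the drawing alone: `C=C[N:9]=[N+:1]=[N-:8].FC(F)[C:7]#[CH:4]>>C=C[n:9]1[n:1][n:8][cH:4][c:7]1C(F)F`. Read the left side atom by atom. N9 carries the vinyl group and is bonded to N1, the central nitrogen, which bears a formal positive charge. N8, at the terminus, bears a formal negative charge and carries no substituent. On the other partner, C7 carries the difluoromethyl group, C4 carries one hydrogen, and C7-C4 is drawn as a triple bond. As drawn, from left to right, this step is a 1,3-dipolar cycloaddition of an azide to an alkyne.

Can the right side be checked against that name? N9-C7 forms and N8-C4 forms, two new bonds in all. N1 stays bonded to N9 and N8, and C4 keeps its hydrogen. The vinyl group stays on N9 and the difluoromethyl group stays on C7, so these two groups end up on adjacent ring atoms. The product as drawn holds a five-membered ring.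

The drawing says which atoms are joined and nothing else: it gives no distance, no energy and no place for the highest point of the path. Those have to come from the calculation, and two conventions apply from here on: unless something else is named, barriers are counted from the complex of the two partners and given in electronic energy, in the gas phase, at B3LYP-D3(BJ)/def2-SVP, and by bond order is meant the Wiberg bond order in the IAO basis.

The pairs to watch are N9 with C7 and N8 with C4. How far apart do they stand, and at what energy, near the start of the stretch? 4% of the way along the stretch of the path in which the bonds change, the electronic energy at B3LYP-D3(BJ)/def2-SVP in the gas phase lies 10.8 kcal/mol above the complex of the two partners; N9-C7 measures 2.44 Å (bond order 0.08), N8-C4 measures 2.50 Å (0.08).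

Now the highest point of the path. Where does the transition state lie? The transition state is reached at 32% of the stretch of the path in which the bonds change. And how far have the bond changes come there? Judged by how far the bond changes have come at the transition state, 22% on average (under 40% early, over 60% late), the transition state is early; the per cent of the stretch says where it lies on the way, which is another measure. How high is this saddle point, then? The calculation gives a 16.8 kcal/mol barrier in electronic energy above the complex of the two partners at B3LYP-D3(BJ)/def2-SVP in the gas phase. Beside it stands a 21.7 kcal/mol barrier in electronic energy above the complex of the two partners at ωB97M-V/def2-TZVP//B3LYP-D3(BJ)/def2-SVP in the gas phase. The path has a single stage.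

The bonds to inspect next are again N9-C7 and N8-C4. What do they measure near the close of the stretch? 99% of the way along the stretch of the path in which the bonds change, the electronic energy at B3LYP-D3(BJ)/def2-SVP in the gas phase lies 51.3 kcal/mol below the complex of the two partners; N9-C7 measures 1.48 Å (bond order 1.13), N8-C4 measures 1.38 Å (1.29). At 99% of that stretch the path is not yet at its end: the energy there lies 17.2 kcal/mol above the minimum at the product end of the path. The calculation finds a -68.5 kcal/mol reaction energy in electronic energy between the minima at the two ends of the path at B3LYP-D3(BJ)/def2-SVP in the gas phase.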